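How far along its path does the saddle point of this step lie, and where does that place it among the steps of its class? At the reactant end of the path, before any bond has started to change, the two partners are still separate molecules, and the step as drawn is `C[c:5]1[n:3][n:6][cH:7][n:2][n:8]1.FC(F)(F)[CH:11]=[CH2:4]>>C[C@:5]12[N:3]=[N:6][C@H:7]([N:2]=[N:8]1)[C@@H:11](C(F)(F)F)[CH2:4]2`. As drawn, from left to right, this step is a Diels-Alder reaction of an azine with an alkene.

The azine `C[c:5]1[n:3][n:6][cH:7][n:2][n:8]1` is a six-membered ring of four nitrogen atoms and two carbon atoms. C5 is bonded to N3 and N8 and carries a methyl group. C7 is bonded to N6 and N2 and carries a hydrogen. The nitrogens stand in two bonded pairs, N3 with N6 and N8 with N2. The alkene `FC(F)(F)[CH:11]=[CH2:4]` has its double bond between C4 and C11. C4 is a methylene end with two hydrogens, and C11 carries one hydrogen and the trifluoromethyl group.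

Two bonds form in this step, and none breaks. C5-C4 forms between the ring carbon with the methyl group and the methylene end of the alkene. C7-C11 forms between the ring carbon with the hydrogen and the alkene carbon with the trifluoromethyl group. C4-C11 drops to a single bond. Inside the ring, C5-N8, C5-N3, N2-C7 and N6-C7 each drop to a single bond, and N8-N2 and N3-N6 each rise to a double bond.

The product `C[C@:5]12[N:3]=[N:6][C@H:7]([N:2]=[N:8]1)[C@@H:11](C(F)(F)F)[CH2:4]2` is a bicycle. C5 and C7 are its bridgeheads, joined by three bridges of two atoms each: N3 and N6, N8 and N2, C4 and C11. C5 now has four neighbours: the methyl carbon, N3, N8 and C4. C7 has four as well: its hydrogen, N6, N2 and C11. The methyl group stands on C5, next to the methylene carbon C4. The trifluoromethyl group stands on C11, which is bonded to C4 and to the bridgehead C7.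

Energies are electronic, at B3LYP-D3(BJ)/def2-SVP in the gas phase, counted from the complex of the two partners; how far a bond has come means the share made of its change in Wiberg bond order between the path's two ends. 16.6 kcal/mol is the barrier, -17.9 kcal/mol the reaction energy. At the saddle point C5-C4 measures 2.15 Å (bond order 0.36) and C7-C11 measures 2.15 Å (bond order 0.36). The 210 steps of its class, computed alike, have a median of 42% for how far the two forming bonds have come at the saddle point, and eight of ten lie between 39% and 44%; here it is 38% on the mean: this step lies at the lower edge of that span, within a point of its end. Cut in two at their median reaction energy, -7.0 kcal/mol, these steps part so: the more downhill half has its saddle points at a median of 41%, the other half at 43%: in this class the bonds have come less far at the saddle points of the more downhill steps; this step is of the more downhill half. Its class beside two others computed alike, in the order of their median reaction energies; each gives that median and the median of how far the bonds have come at the saddle points: 158 steps of the kind a 1,3-dipolar cycloaddition of an azimine to an alkyne: -51.5 kcal/mol, 30%; 53 steps of the kind a [2+2] cycloaddition of a ketene with an alkene to a cyclobutanone: -28.4 kcal/mol, 41%; this step's own class, 210 steps: -7.0 kcal/mol, 42%. Eight of ten or more of the steps of this step's class keep within 3 points of its median; allow for as much on a next step of the class; less far the more downhill that next step is. At the more reliable ωB97M-V/def2-TZVP the median reaction energy for this step's class would be about -13 kcal/mol in place of -7.0 kcal/mol.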